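I start from the drawing. The step as drawn is `[CH2:3]=[S+:9][O-:1].Fc1c(F)c(F)c([C:4]#[CH:5])c(F)c1F>>Fc1c(F)c(F)c([C:4]2=[CH:5][O:1][S:9][CH2:3]2)c(F)c1F`. I look at the reacting atoms and what sits on them. C3 is a methylene end, double-bonded to S9, and S9 carries O1. C4 bears the pentafluorophenyl ring. C5 bears a single hydrogen. On the right C3 is bonded to C4 and O1 to C5, so a five-membered ring closes through S9.

The step drawn here, read from left to right, is a 1,3-dipolar cycloaddition of a sulfine (a thiocarbonyl oxide) to an alkyne. Partner A is `[CH2:3]=[S+:9][O-:1]`, which bears O1, C3 and S9, and partner B is `[CH:5]#[C:4]c1c(F)c(F)c(F)c(F)c1F`, which bears C4 and C5.

I count the changes. Two bonds form: C3-C4 and O1-C5. C3-S9 drops to a single bond, and C4-C5 drops from a triple to a double bond.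

Which forming bond should be further along? The forecaster reasoned that C3 carried most of the nucleophilic character of the dipole, which is probably mistaken, as a sulfine's nucleophilic end is usually the oxygen. On that premise it thought that O1 was a less committed nucleophile, and it mistook O1 for the softer end, though oxygen is the harder one. The forecaster argued that the fluorinated ring made the alkyne electron poor. It mistook C4 for the carbon best able to accept electron density, which with an acceptor ring on C4 is the far carbon, C5. From those premises one would then expect C3-C4 to be clearly shorter and further along at the transition state, with O1-C5 still long. The forecaster guessed a length for each of these two bonds. For the barrier it reasoned that the sulfine should have a small frontier gap and that the alkyne should pay to bend out of line. The forecaster concluded with one figure from that balance.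

I take these as open questions and go to the saddle point. The reacting atoms form a ring of five atoms there. This saddle point has a single imaginary frequency of 489i cm-1. The optimised structure has lengths of 2.34 Å for C3-C4 and 2.01 Å for O1-C5 at the transition state. The forecast of 2.15 Å for C3-C4 is 0.19 Å shorter than the calculated value. At the oxygen end, the forecast of 2.30 Å for O1-C5 is 0.29 Å longer than the calculated value.

How far has each bond come? Charges are IAO charges and bond orders are Wiberg bond orders in the IAO basis, at B3LYP-D3(BJ)/def2-SVP. The forming bonds show a bond order of 0.30 for C3-C4 at the transition state and a bond order of 0.37 for O1-C5. C3-C4 has covered 29% of the way to its product bond order, and O1-C5 has covered 31% of the way to its product bond order. The blind forecast that C3-C4 would be further along than O1-C5 at the transition state does not hold: at the transition state, O1-C5 and C3-C4 are about equally far along. Where does that put the structure on the path? The transition state is early. And the shape of the path? Along the path the bonds change in one stage.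

Now I need the energies. Unless something else is named, an energy here is an electronic energy at ωB97M-V/def2-TZVP on geometries from B3LYP-D3(BJ)/def2-SVP in the gas phase, and a barrier is counted from the separated molecules. The climb comes out as a barrier in electronic energy above the separated molecules at ωB97M-V/def2-TZVP//B3LYP-D3(BJ)/def2-SVP in the gas phase that comes to 22.7 kcal/mol. The blind forecast of 19.0 kcal/mol for the barrier in electronic energy above the separated molecules at ωB97M-V/def2-TZVP//B3LYP-D3(BJ)/def2-SVP in the gas phase lies 3.7 kcal/mol under the calculated value.

What does it cost to bend each partner into shape? The electronic distortion energy of partner A at B3LYP-D3(BJ)/def2-SVP in the gas phase, 11.5 kcal/mol, and that of partner B, 11.3 kcal/mol, are about the same. The 11.5 kcal/mol of electronic energy to distort partner A, the 11.3 kcal/mol of electronic energy to distort partner B and the electronic interaction energy of -10.7 kcal/mol between them add up to the barrier of 12.1 kcal/mol in electronic energy above the separated molecules at B3LYP-D3(BJ)/def2-SVP in the gas phase.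

Where does the step end? It closes with a reaction energy in electronic energy between the separate, relaxed molecules of the two sides at ωB97M-V/def2-TZVP//B3LYP-D3(BJ)/def2-SVP in the gas phase that comes to -52.4 kcal/mol.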